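Which bonds have to be made and broken between the labelled atoms of `O=c1o[cH:4][cH:6][cH:2][cH:1]1.CN(C)C(=O)[C:3](C)=[CH2:7]>>CN(C)C(=O)[C@:3]1(C)[C@H:1]2C(=O)O[C@H:4]([CH:6]=[CH:2]2)[CH2:7]1`? As drawn, from left to right, this step is a Diels-Alder reaction of a 2-pyrone with an alkene. Two bonds form, C1-C3 and C4-C7, each joining a carbon of one molecule to a carbon of the other. No bond breaks, and no atom leaves either molecule.

What are the two molecules on the left? The pyrone is a six-membered ring of five carbons and one oxygen, with a carbonyl oxygen on the ring carbon next to the ring oxygen. Its ring runs from that carbonyl carbon through C1, C2, C6 and C4 to the ring oxygen. The alkene has C3 and C7 as its two doubly bonded carbons.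

What sits at the reacting atoms? C1 and C4 each carry one hydrogen. C3 carries a methyl group and the dimethylamide group. C7 is a methylene end.

What becomes of the double bonds? The pyrone is written with double bonds at C1-C2 and C6-C4, and C3-C7 is the double bond of the alkene. C1-C2 drops to a single bond, C6-C4 drops to a single bond, and C3-C7 drops to a single bond. C2-C6 rises to a double bond.

What stands on the right? One molecule, a bicyclic lactone. C1 and C4 are its bridgehead atoms, and three bridges join them: the carbonyl carbon with the lactone oxygen, C2 with C6, and C3 with C7. The product is drawn with a defined configuration at C1, C3 and C4.

The geometries come from B3LYP-D3(BJ)/def2-SVP and stay the same at both levels; the comparison is of electronic energies in the gas phase; each reaction energy is taken between the separate, relaxed molecules of the two sides. This step's reaction energy reads -25.4 kcal/mol at M06-2X/def2-TZVP and -29.0 kcal/mol at ωB97M-V/def2-TZVP: the reaction energy shifts by -3.6 kcal/mol. Among the 317 steps counted for this class, the same change of level shifts the reaction energy by -4.1 kcal/mol in the median, by -4.7 kcal/mol to -3.5 kcal/mol in eight of ten; this step, one of those counted, lies inside that span. Given a further step of the class, the reaction energy at ωB97M-V/def2-TZVP is estimated as the one at M06-2X/def2-TZVP less 4.1 kcal/mol, give or take 0.6 kcal/mol, as far as that span reaches from the median; it is the shift's spread that the margin measures: how near either level comes to the true value is another matter. For this step the rule yields -25.4 kcal/mol less 4.1 kcal/mol, that is -29.5 kcal/mol; the value computed at ωB97M-V/def2-TZVP is -29.0 kcal/mol; the difference, 0.5 kcal/mol, is inside the margin.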